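Which bonds have to be made and broken in `C/[N+:2]([CH2-:1])=[CH:6]/[C:3](C)=[O:5].C[C:10]#[CH:4]>>C[N:2]1[CH2:1][CH:4]=[C:10](C)[C@H:6]1[C:3](C)=[O:5]`? As drawn, from left to right, this step is a 1,3-dipolar cycloaddition of an azomethine ylide to an alkyne. You need two new bonds, C6-C10 and C1-C4, and no bond breaks outright.

What are the two molecules? The ylide is `[CH2-:1]/[N+:2](C)=[CH:6]\[C:3](C)=[O:5]`. Its N2 bears a methyl group and a formal positive charge, and it is joined to two carbons: C1, a methylene end with a formal negative charge, and C6, which is doubly bonded to N2. What sits on C6? One hydrogen and an acetyl group, with C3 as its carbonyl carbon and O5 as its oxygen. And the alkyne? It is propyne, `[CH:4]#[C:10]C`, with a triple bond between C10 and C4. Of these two carbons, C4 is the terminal one and bears a hydrogen, and C10 bears a methyl group.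

What do you get? The product, `C[C:3](=[O:5])[C@@H:6]1[C:10](C)=[CH:4][CH2:1][N:2]1C`, has a new five-membered ring with nitrogen in it. There C10-C4 is a double bond, N2-C6 is a single bond, the formal charges of N2 and C1 are gone, and C6 is a stereocentre.

Both barriers count from the separated molecules, at B3LYP-D3(BJ)/def2-SVP in the gas phase, with geometries and harmonic frequencies of that level; in this class two molecules meet at the saddle point. At absolute zero the vibrations still hold energy, the zero-point energy; its change up to the saddle point corrects the electronic barrier. For this step the calculation gives 4.4 kcal/mol in electronic energy and 5.6 kcal/mol with zero-point energy: its correction is +1.2 kcal/mol. In the 56 steps counted for this class the median correction is +1.2 kcal/mol, four in five from +0.9 kcal/mol to +1.5 kcal/mol; this step's correction lies inside that range. To estimate a further step of this class, add 1.2 kcal/mol to its electronic barrier and expect to be within 0.3 kcal/mol, as for at least four in five counted steps. On this step the rule predicts 5.6 kcal/mol, the calculation finds 5.6 kcal/mol, 0.0 kcal/mol away, inside the margin.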